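Where do the frontier orbitals of the two molecules lie, and across which pair is the gap narrower? Nothing can be judged until the step itself is on the table: `FC(F)[C:3]#[N+:8][N-:7]c1ccccc1.[CH2:4]=[O:5]>>FC(F)[C:3]1=[N:8][N:7](c2ccccc2)[CH2:4][O:5]1`. As drawn, from left to right, this step is a 1,3-dipolar cycloaddition of a nitrile imine to a carbonyl group. Partner A is `FC(F)[C:3]#[N+:8][N-:7]c1ccccc1`, which bears C3, N7 and N8, and partner B is `[CH2:4]=[O:5]`, which bears C4 and O5. The setting, unless another is named: electronic energy, ωB97M-V/def2-TZVP//B3LYP-D3(BJ)/def2-SVP, the gas phase, with a barrier measured from the separated molecules.

Take the orbitals of each molecule in turn. Partner A has the HOMO of partner A at -6.2 eV at B3LYP-D3(BJ)/def2-SVP and the LUMO of partner A at -1.9 eV at B3LYP-D3(BJ)/def2-SVP. Partner B has the HOMO of partner B at -7.4 eV at B3LYP-D3(BJ)/def2-SVP and the LUMO of partner B at -1.3 eV at B3LYP-D3(BJ)/def2-SVP. Which crossing is the narrower one? The gap from the HOMO of partner A to the LUMO of partner B at B3LYP-D3(BJ)/def2-SVP, 5.0 eV, is smaller than the gap from the HOMO of partner B to the LUMO of partner A at B3LYP-D3(BJ)/def2-SVP, 5.5 eV. Orbital energies are only a starting point, and the drawn structures still have to be read.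

C3 carries the difluoromethyl group and is drawn with a triple bond to N8, which bears the positive formal charge. N7 bears the negative formal charge and the phenyl ring. C4 is a methylene carbon, double-bonded to O5. Two bonds have to form, C3-O5 and N7-C4, and they close a ring of five atoms: C3, N8, N7, C4 and O5. No bond is drawn as breaking. C3-N8 is drawn triple on the left and double on the right, and O5-C4 double on the left and single on the right.

What, then, has to be known about the saddle point? The distances come next. The optimised transition state has 2.09 Å for C3-O5 and 2.16 Å for N7-C4 at the transition state. The finished ring has a C3-O5 distance of 1.36 Å at the product end of the path and an N7-C4 distance of 1.46 Å.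

Distances alone do not say how much bonding is present, and for that a definition is needed: by bond order is meant the Wiberg bond order in the IAO basis, by charge the IAO charge, at B3LYP-D3(BJ)/def2-SVP. The new contacts appear as C3-O5 with a bond order of 0.24 at the transition state and N7-C4 with a bond order of 0.31. The bonds present from the start stand as C3-N8 with a bond order of 2.08, O5-C4 with a bond order of 1.64 and N8-N7 with a bond order of 1.40. How far along the path is this point? On average the two forming bonds stand at 26% of their change in bond order. The transition state is early. Is there any intermediate stop on the way? The path has a single stage, with a synchronicity of 0.85 at the transition state.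

Which partner gives up charge on the way to this point? Partner A has given up 0.12 e of charge at the transition state, and partner B has taken up 0.12 e of charge at the transition state.

What does it cost to bend each partner into shape? The electronic distortion energy of partner A at B3LYP-D3(BJ)/def2-SVP in the gas phase, 16.4 kcal/mol, is larger than that of partner B, 3.6 kcal/mol. Against that cost stands an electronic interaction energy of -18.6 kcal/mol between the two distorted partners at the transition state at B3LYP-D3(BJ)/def2-SVP in the gas phase.

Only now is the height worth asking about. How high is the climb? The calculation gives a barrier of 4.1 kcal/mol at ωB97M-V/def2-TZVP//B3LYP-D3(BJ)/def2-SVP in the gas phase, in electronic energy, above the separated molecules. And where does the step end? The two sides are separated by a -61.7 kcal/mol reaction energy at ωB97M-V/def2-TZVP//B3LYP-D3(BJ)/def2-SVP in the gas phase, in electronic energy, between the separate, relaxed molecules of the two sides.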